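Notes on one pair of cycloadditions. The dipole `COC(=O)C[C:2]#[N+:1][S-:8]` is the same in both: a nitrile sulfide with the ester group on the methylene attached to C2, and S8 as its other reacting end. The alkene is `[CH2:9]=[CH:3]C` in the methyl member and `[CH2:9]=[CH:3][Se]C` in the methylseleno member. C9 is a plain methylene end in both. The varied group sits directly on C3, an atom that gains a bond. The step for the methyl member is `COC(=O)C[C:2]#[N+:1][S-:8].C[CH:3]=[CH2:9]>>COC(=O)C[C:2]1=[N:1][S:8][C@H:3](C)[CH2:9]1`. C2-C9 forms and S8-C3 forms in the same step.

The forecaster thought a methyl group would be a weak influence on the alkene. It expected the selenium lone pair to conjugate with the alkene and raise the energy of its occupied π orbital. The forecaster reasoned that this would make the alkene a much better donor toward the dipole. Any positive character at C3 should be stabilised by the adjacent selenium lone pair. The forecaster pictured a favourable soft contact between selenium and S8. The forecaster expected the methylseleno alkene to have the lower barrier. It expected a moderate gap because the substituent would act at one terminus only.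

Energies are given in electronic energy at ωB97M-V/def2-TZVP//B3LYP-D3(BJ)/def2-SVP in the gas phase, unless something else is named, and a barrier is counted from the separated molecules. The blind forecast that the methylseleno member would have the lower barrier holds: the barrier in electronic energy above the separated molecules at ωB97M-V/def2-TZVP//B3LYP-D3(BJ)/def2-SVP in the gas phase for the methylseleno member, 7.6 kcal/mol, is lower than that for the methyl member, 9.2 kcal/mol. As for the size of the gap, the blind forecast of 2.5 kcal/mol for the gap by which the methylseleno member would lie below the other, both barriers taken in electronic energy above the separated molecules at ωB97M-V/def2-TZVP//B3LYP-D3(BJ)/def2-SVP in the gas phase, came out 0.9 kcal/mol too large, which counts as a hit. Read from one member to the other, the barrier in electronic energy above the separated molecules at ωB97M-V/def2-TZVP//B3LYP-D3(BJ)/def2-SVP in the gas phase of the methylseleno member lies 1.6 kcal/mol below that of the methyl member.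

Now the transition states of the two members. The bond orders are of Wiberg's kind, in the IAO basis and the charges are IAO charges, at B3LYP-D3(BJ)/def2-SVP. For their position on the path, the transition state is early in both members.

The varied group sits on C3. The bond that forms there is S8-C3. Its two ends are the places to look. At the carbon end, the charge on C3 at the transition state of the methylseleno member, -0.26 e, is more negative than that at the transition state of the methyl member, -0.10 e. At the sulfur end, the charge on S8 at the transition state of the methylseleno member, -0.06 e, is more negative than that at the transition state of the methyl member, -0.03 e. Turning to C2-C9 and the progress of both forming bonds, the two members are about the same in the mean share of their change in bond order that the two forming bonds have made, the charge on C2 and the charge on C9, all at the transition state. On how evenly the bonds change, the synchronicity at the transition state of the methyl member, 0.91, is larger than that at the transition state of the methylseleno member, 0.77.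

For the ring products `COC(=O)CC1=NS[C@H](C)C1` and `COC(=O)CC1=NS[C@H]([Se]C)C1`, the reaction energy in electronic energy between the separate, relaxed molecules of the two sides at ωB97M-V/def2-TZVP//B3LYP-D3(BJ)/def2-SVP in the gas phase for the methyl member, -55.9 kcal/mol, and that for the methylseleno member, -55.5 kcal/mol, are about the same. Then there is the second pair of barriers: the barrier in electronic energy above the separated molecules at B3LYP-D3(BJ)/def2-SVP in the gas phase for the methyl member, 4.7 kcal/mol, is higher than that for the methylseleno member, 0.8 kcal/mol.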